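The forecaster thought first of the six-membered ring in this reaction, with one carbon-carbon double bond and one nitrogen-nitrogen double bond inside it. Put it on the board and read it with me: `N#CC[C:9]1=[C:1](Cl)[CH2:5][N:2]=[N:3][CH2:4]1>>N#CC[C:9]([C:1](Cl)=[CH2:5])=[CH2:4].[N:2]#[N:3]`. The step drawn here, read from left to right, is a retro-Diels-Alder loss of dinitrogen from a 3,6-dihydropyridazine to a diene.

Walk round the ring on the left and you meet C9, C1, C5, N2, N3 and C4, and then C9 again. The chlorine sits on C1, and the cyanomethyl group sits on C9. What has to change? C5-N2 breaks, and C4-N3 breaks in the same step. C5-C1 rises to a double bond, and C9-C4 rises to a double bond. C1-C9 drops to a single bond. N2 and N3 leave as dinitrogen, with a triple bond between them, and you are left with a chain of four carbons that carries the chlorine and the cyanomethyl group.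

So what would you forecast from the drawing alone? The forecaster reasoned that the release of dinitrogen should give the step an enormous driving force. It reasoned that so strong a driving force should give a transition state that resembles the reactant, an early one. The forecaster expected the two breaking bonds to be stretched only modestly at that point. Next the forecaster guessed a figure for each of those two bonds. Then the forecaster guessed a figure for the barrier from the kind of step it saw. You should carry four expectations into the calculation: a length for each breaking bond, a barrier, and an early position.

Take the bonds that break. What do they look like before anything happens? The calculation has C5-N2 at 1.50 Å at the reactant end of the path and C4-N3 at 1.49 Å. Now go to the top of the climb. There the optimised structure has C5-N2 at 1.85 Å at the transition state, and the forecast of 2.10 Å for C5-N2 is 0.25 Å longer than the calculated value. The bond on the other side of the nitrogens comes in with C4-N3 at 1.82 Å, and the forecast of 2.05 Å for C4-N3 is 0.23 Å longer than the calculated value. Put those two side by side on the board: C5-N2 at the transition state, 1.85 Å, and C4-N3, 1.82 Å, are about the same.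

Is this structure a genuine saddle on the energy surface? Its vibrations contain a single imaginary frequency of 532i cm-1. What moves in that mode? Of the stretching of the two breaking bonds in the imaginary mode, C5-N2 makes up 49%. Of the stretching of the two breaking bonds in the imaginary mode, C4-N3 makes up 51%.

Now we can ask about energy. How much does the step give back, and how high is the climb? The level is ωB97M-V/def2-TZVP//B3LYP-D3(BJ)/def2-SVP in the gas phase and the energies are given in enthalpy, unless something else is named; a barrier is counted from the reactant at its lowest located minimum. Comparing the two sides of the equation, the calculation arrives at a -38.6 kcal/mol reaction energy in enthalpy between the separate, relaxed molecules of the two sides at ωB97M-V/def2-TZVP//B3LYP-D3(BJ)/def2-SVP in the gas phase. For the climb itself you get a barrier of 12.5 kcal/mol in enthalpy above the reactant at its lowest located minimum at ωB97M-V/def2-TZVP//B3LYP-D3(BJ)/def2-SVP in the gas phase. The blind forecast of 27.0 kcal/mol for the barrier in enthalpy above the reactant at its lowest located minimum at ωB97M-V/def2-TZVP//B3LYP-D3(BJ)/def2-SVP in the gas phase lies 14.5 kcal/mol over the calculated value.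

Next, the electrons. How has the bonding shifted at the top of the climb? Charges are IAO charges and bond orders are Wiberg bond orders in the IAO basis, at B3LYP-D3(BJ)/def2-SVP. Start at the nitrogens, where you have N2 with a charge of -0.09 e at the reactant end of the path and then N2 with a charge of -0.05 e at the transition state. Its neighbour gives N3 with a charge of -0.08 e at the reactant end of the path and then N3 with a charge of -0.05 e at the transition state. On the carbon side, the pair is C5 with a charge of -0.19 e at the reactant end of the path and then C5 with a charge of -0.23 e at the transition state. Across the ring you find C4 with a charge of -0.19 e at the reactant end of the path and then C4 with a charge of -0.21 e at the transition state.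

Turn to the bonds themselves. The breaking pair shows a bond order of 0.57 for C5-N2 and a bond order of 0.59 for C4-N3. The outer carbon-carbon bonds of the diene show a bond order of 1.29 for C5-C1 and a bond order of 1.27 for C9-C4. The nitrogen pair has a bond order of 2.37 for N3-N2, and the bond between the two inner carbons has a bond order of 1.48 for C1-C9. Look again at the breaking pair: the bond order of C5-N2 at the transition state, 0.57, and that of C4-N3, 0.59, are about the same.

How many stages does the path take? The path has a single stage. And how do the two breaking bonds move along it? Along the path C5-N2 and C4-N3 change together, and C5-N2 and C4-N3 are about equally far along at the transition state. How far have they come? C5-N2 has made 40% of its change in bond order at the transition state, and C4-N3 has made 39% of its change in bond order. The two breaking bonds have made 40% of their change in bond order on average. The blind forecast that the transition state would be early holds: this is an early transition state.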